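The bonds to be made, and any to be broken, stand at the labelled atoms of `C[N-:8][N+:5]#[C:1]C(F)(F)F.CC[C:4](C)=[CH2:6]>>CC[C@:4]1(C)[C:1](C(F)(F)F)=[N:5][N:8](C)[CH2:6]1`. The step drawn here, read from left to right, is a 1,3-dipolar cycloaddition of a nitrile imine to an alkene. Two new bonds are needed, C1-C4 and N8-C6. No link between two atoms is lost outright.

Take the two molecules in turn, as a chemist reads them from the drawing. The nitrile imine `C[N-:8][N+:5]#[C:1]C(F)(F)F` offers a chain of three reacting atoms: C1, N5 and N8. C1 carries a trifluoromethyl group and has a triple bond to N5. N5 carries the formal plus charge, has no substituent of its own, and is joined by a single bond to N8. N8 carries the formal minus charge and a methyl group. The alkene `[CH2:6]=[C:4](C)CC` offers two reacting atoms, C4 and C6, joined by the double bond. C6 is a bare methylene end with two hydrogens. C4 carries a methyl group and an ethyl group, and has no hydrogen.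

The two ends of the chain go to the two ends of the alkene. C1 pairs with C4, the carbon with the two alkyl groups, and N8 pairs with C6, the methylene end. In the same step C4-C6 drops to a single bond and C1-N5 drops to a double bond. The link between N5 and N8 is drawn as a single bond on both sides of the arrow. At the saddle point the reacting atoms C1, C4, C6, N8 and N5 form a ring of five atoms.

The product has a new five-membered ring and carries no formal charges. The new double bond of the ring runs from C1, which bears the trifluoromethyl group, to N5, and C4, now a carbon with four carbon neighbours, is drawn as one defined stereocentre.

Counted from the separated molecules; in this class two molecules meet at the saddle point; all at B3LYP-D3(BJ)/def2-SVP, geometries and harmonic frequencies too, as ideal gases at 298.15 K and 1 atm each. From electronic to Gibbs free energy a barrier adds three changes: zero-point energy, thermal enthalpy, and entropy times minus the temperature. A correction of +15.0 kcal/mol leads from 3.5 kcal/mol in electronic energy to 18.5 kcal/mol in free energy. By itself the entropy term is +14.5 kcal/mol: two molecules that moved freely are one unit at the saddle point, and that motion is now vibration. Four in five of 176 counted reactions of the class show a correction from +12.5 kcal/mol to +14.3 kcal/mol, median +13.2 kcal/mol; here it lies over that range. For a further reaction of the class: its electronic barrier plus 13.2 kcal/mol, margin 1.1 kcal/mol: enough in at least four of five counted reactions. This reaction's own sum, 16.7 kcal/mol, misses the computed 18.5 kcal/mol by 1.8 kcal/mol: outside the margin.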